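`COCc1ccccc1-[n:2]1[n:5][n:1][c:7](C)[n:3]1`

Which of the bonds among N2, N5, N1, C7 and N3 have to be made and broken in `COCc1ccccc1-[n:2]1[n:5][n:1][c:7](C)[n:3]1>>COCc1ccccc1[N-:2][N+:3]#[C:7]C.[N:5]#[N:1]`?

The step drawn here, read from left to right, is a loss of dinitrogen from a 2,5-disubstituted tetrazole to a nitrile imine.

What is the reactant? It is one neutral molecule built around a five-membered ring of four nitrogen atoms and one carbon atom. Read round the ring, the atoms stand in the order N2, N5, N1, C7, N3, and N3 closes back onto N2.

What sits on these ring atoms? N2 carries an aryl group: a benzene ring joined to N2 through one ring carbon, with a methoxymethyl group on the neighbouring ring carbon. C7 carries a methyl group. N5, N1 and N3 carry no substituent. C7 is therefore bonded to N1, N3 and the methyl carbon, and N2 is bonded to N5, N3 and the aryl group.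

Which bonds break? Two of them do, C7-N1 and N2-N5. These two bonds stand on opposite sides of the ring, so the ring opens into two fragments: one holds N5 and N1, the other holds N2, N3 and C7.

Does any new link appear between atoms that were apart? Each bond joining these atoms in the products is already present in the reactant: N5-N1, C7-N3 and the bond between N2 and N3.

What is new in the products? The fragment with N5 and N1 is the free molecule `[N:5]#[N:1]`, with N5-N1 drawn as a triple bond. The other fragment is the open chain `C[C:7]#[N+:3][N-:2]c1ccccc1COC`, with C7-N3 drawn as a triple bond, a formal positive charge on N3 and a formal negative charge on N2.

The aryl group stays on N2, and the methyl group stays on C7.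

Counted from the reactant at its lowest located minimum; in this class one molecule passes through the saddle point; all at B3LYP-D3(BJ)/def2-SVP, geometries and harmonic frequencies too, as an ideal gas at 298.15 K and 1 atm.

From electronic to Gibbs free energy a barrier adds three changes: zero-point energy, thermal enthalpy, and entropy times minus the temperature.

The barrier goes from 37.1 kcal/mol in electronic energy to 32.5 kcal/mol in free energy: by -4.6 kcal/mol.

The entropy term alone comes to -1.7 kcal/mol: a single molecule keeps its translation and nearly all its rotation on the way to the saddle point.

Four in five of 197 counted reactions of the class show a correction from -5.0 kcal/mol to -4.1 kcal/mol, median -4.7 kcal/mol; here it lies inside that range.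

For a further reaction of the class: its electronic barrier less 4.7 kcal/mol, margin 0.6 kcal/mol: enough in at least four of five counted reactions.

Here: 37.1 kcal/mol less 4.7 kcal/mol leaves 32.4 kcal/mol, against 32.5 kcal/mol computed: 0.1 kcal/mol apart, inside the margin.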